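Student: If I quote a barrier for this rearrangement, how far does the number depend on the level at which it is evaluated?

Tutor: Let us begin with the molecule as drawn, `C=[C:2](N)[N+:7](=C)/C([O-])=[N:8]/N`. C2 is an alkene carbon that carries a terminal methylene end and an amino group, and its third bond goes to N7. N7 bears the formal positive charge and is doubly bonded to a methylene carbon of its own. N7 is also attached to a central carbon, which holds the negatively charged oxygen and is doubly bonded to N8. N8 in turn carries an amino group. In this way N7 and N8 are both neighbours of the same carbon, and C2 hangs on one of them.

Now look at the product, `C=[C:2](N)[N:8](N)C(=O)[N:7]=C`. C2 keeps its methylene end and its amino group, but it is now attached to N8. The bond N8-C2 forms, and the bond C2-N7 breaks. The whole aminovinyl group has moved from one nitrogen to the other across the central carbon. The formal charges are gone, the central carbon is drawn as a carbonyl, its double bond to N8 has become a single bond, and N7 keeps its double bond to the methylene carbon.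

The saddle point and the minima on both sides of it were optimised at B3LYP-D3(BJ)/def2-SVP, and every other level is a single point on those geometries. Two questions are open. How high is the climb from the reactant minimum to the saddle point at each level? And by how much does each level differ from the geometry's own?

One convention before any number: energies are given in electronic energy at B3LYP-D3(BJ)/def2-SVP in the gas phase, unless something else is named, and a barrier is counted from the minimum at the reactant end of the path.

For the migration of C2, on the geometries optimised at B3LYP-D3(BJ)/def2-SVP, the saddle point's and those of the minima on both sides, the barrier in electronic energy above the minimum at the reactant end of the path in the gas phase comes to 39.3 kcal/mol at B3LYP-D3(BJ)/def2-SVP, 39.1 kcal/mol at B3LYP/def2-SVP, 40.9 kcal/mol at M06-2X/def2-TZVP and 38.8 kcal/mol at ωB97M-V/def2-TZVP.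

The reaction energies deserve a look as well. At the geometry's own level the step has a reaction energy in electronic energy between the minima at the two ends of the path at B3LYP-D3(BJ)/def2-SVP in the gas phase that comes to -15.3 kcal/mol. Next stands a reaction energy in electronic energy between the minima at the two ends of the path at B3LYP/def2-SVP//B3LYP-D3(BJ)/def2-SVP in the gas phase that comes to -15.6 kcal/mol. The third entry is a reaction energy in electronic energy between the minima at the two ends of the path at M06-2X/def2-TZVP//B3LYP-D3(BJ)/def2-SVP in the gas phase that comes to -17.7 kcal/mol. The fourth is a reaction energy in electronic energy between the minima at the two ends of the path at ωB97M-V/def2-TZVP//B3LYP-D3(BJ)/def2-SVP in the gas phase that comes to -20.0 kcal/mol.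

Now the shifts of the barrier, in the same order of levels. To start, in electronic energy in the gas phase, the change from B3LYP-D3(BJ)/def2-SVP to B3LYP/def2-SVP//B3LYP-D3(BJ)/def2-SVP moves the barrier, counted from the minimum at the reactant end of the path, by 0.2 kcal/mol, which counts as about the same. Then, in electronic energy in the gas phase, the change from B3LYP-D3(BJ)/def2-SVP to M06-2X/def2-TZVP//B3LYP-D3(BJ)/def2-SVP raises the barrier, counted from the minimum at the reactant end of the path, by 1.6 kcal/mol. Finally, in electronic energy in the gas phase, the change from B3LYP-D3(BJ)/def2-SVP to ωB97M-V/def2-TZVP//B3LYP-D3(BJ)/def2-SVP moves the barrier, counted from the minimum at the reactant end of the path, by 0.5 kcal/mol, which counts as about the same.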